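`C/[N:9]=[CH:4]/[CH:8]=[CH:1]\[O:5][C:3](=O)c1ccoc1`

C3 is a carbonyl carbon with a furan ring on it, and O5 ties this acyl group to a chain of three carbons, each carrying one hydrogen, that ends at N9, a nitrogen bearing a methyl group: `C/[N:9]=[CH:4]/[CH:8]=[CH:1]\[O:5][C:3](=O)c1ccoc1>>C[N:9](/[CH:4]=[CH:8]\[CH:1]=[O:5])[C:3](=O)c1ccoc1`.

As drawn, from left to right, this step is a 1,5-shift of an acyl group from oxygen to nitrogen.

What is the molecule on the left? It is an enol ester and an imine in one: O5 sits on C1, C1 is double-bonded to C8, C8 is single-bonded to C4, and C4 is double-bonded to N9. C4 and O5 are drawn cis across the double bond between C8 and C1.

What is the molecule on the right? It is a tertiary amide, with the acyl group on N9, and the chain now ends in an aldehyde, with C1 as the aldehyde carbon and O5 as its oxygen. N9 and C1 are drawn cis across the double bond between C4 and C8.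

Which bonds are new and which are gone? N9-C3 forms. O5-C3 breaks. C3 has two oxygens on the left, the carbonyl oxygen and O5, and on the right the carbonyl oxygen and N9.

What becomes of the chain between N9 and O5? N9-C4 drops to a single bond, C4-C8 rises to a double bond, C8-C1 drops to a single bond, and C1-O5 rises to a double bond.

The level is B3LYP-D3(BJ)/def2-SVP in the gas phase, for geometries and harmonic frequencies too; in this class one molecule becomes another; the two reaction energies told here are taken between the reactant and the product, each at its lowest located minimum, as the product side's energy less the reactant side's. This step has an electronic reaction energy of -8.0 kcal/mol; with zero-point energy it stands at -7.2 kcal/mol: a correction of +0.8 kcal/mol. Every vibration keeps some energy even at absolute zero, its zero-point energy; as many molecules leave as entered, and what changes is how stiff the vibrations are. Taking every class together, over 14,077 computed steps in which one molecule becomes another, none larger than 26 non-hydrogen atoms, 0.0 kcal/mol is the median correction, and from -0.9 kcal/mol to +1.8 kcal/mol lie four in five; for a step whose class is not counted, that gives: the electronic reaction energy as it stands, margin 1.8 kcal/mol. In this class by itself 156 steps are counted: a median correction of +0.8 kcal/mol, with four in five from +0.3 kcal/mol to +1.3 kcal/mol; the step told here stands inside that range. The finer rule puts the reaction energy with zero-point energy of a further step of the class at its electronic reaction energy plus 0.8 kcal/mol, margin 0.5 kcal/mol, as far as that range reaches from the median; neither margin says how accurate a reaction energy is at this level: each measures the spread of the correction. Here the rule by the count of molecules leaves -8.0 kcal/mol as it stands, and the calculation gives -7.2 kcal/mol: a gap of 0.8 kcal/mol, inside that rule's margin of 1.8 kcal/mol. With the class's median, -8.0 kcal/mol plus 0.8 kcal/mol, the estimate for this step, -7.2 kcal/mol, meets the computed value to the tenth; on this step the class's rule is the closer of the two.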